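`O=[S:4]1(=O)[CH2:7][C:9](C(F)F)=[CH:8][C@@H:3]1c1ccccc1>>O=[S:4]=O.FC(F)[C:9](=[CH2:7])/[CH:8]=[CH:3]/c1ccccc1`

`O=[S:4]1(=O)[CH2:7][C:9](Br)=[CH:8][C@@H:3]1c1ccccc1>>O=[S:4]=O.Br[C:9](=[CH2:7])/[CH:8]=[CH:3]/c1ccccc1`

The two reactions shown share their class: either one, taken from left to right as drawn, is a cheletropic loss of sulfur dioxide from a 3-sulfolene to a diene.

The difluoromethyl member and the bromo member both start from one molecule, a five-membered ring of four carbon atoms and one sulfur atom, and both end in two molecules, one of them sulfur dioxide. On the left-hand side, S4 carries two oxygen atoms and is bonded to C7 and C3. C7 is a methylene carbon bonded to C9, C9 is double-bonded to C8, and C8 is bonded to C3, which bears a phenyl group. The right-hand side holds sulfur dioxide, with S4 as its sulfur atom, and an open diene chain running C7, C9, C8, C3, with the phenyl group on the C3 end. Two bonds break, C7-S4 and C3-S4, and the ring is gone. C7-C9 rises to a double bond, C8-C3 rises to a double bond, and C9-C8 drops to a single bond. The one group that is changed stands on C9: a difluoromethyl group in the difluoromethyl member, a bromine atom in the bromo member. C9 is thus itself an atom whose bonds change, next to C7 and C8 in the ring on the left-hand side. On the right-hand side the group is still on C9, the chain carbon joined to C7 by the double bond and to C8 by the single bond.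

A reaction energy is, for both members, the difference between the separate, relaxed molecules of the two sides, left-hand side subtracted from right-hand side; neither the level nor the medium changes: each number is a reaction energy at B3LYP-D3(BJ)/def2-SVP in the gas phase; two reaction energies within 1.0 kcal/mol of each other are too close to call; otherwise the more negative one is named as the lower; reactants and products keep the structures optimised at B3LYP-D3(BJ)/def2-SVP, where their harmonic frequencies are computed as well; a molecule's zero-point-corrected energy takes in, beside the electronic energy, the energy that its harmonic vibrations keep at absolute zero. The difluoromethyl member's reaction energy in electronic energy amounts to 5.0 kcal/mol, the bromo member's to 3.4 kcal/mol; the bromo member's reaction energy is the lower of the two, by 1.6 kcal/mol. Taken in the zero-point-corrected energy, the reaction energy is 1.8 kcal/mol in the difluoromethyl member's case and 0.1 kcal/mol in the bromo member's; the difference comes to 1.7 kcal/mol, and the lower value belongs to the bromo member. The difference, the bromo member's reaction energy less the difluoromethyl member's, is itself a reaction energy: that of a formal exchange, the bromo member's reaction run forwards and the difluoromethyl member's run backwards. The step from electronic energy to the zero-point-corrected energy changes the reaction energy of the difluoromethyl member by -3.2 kcal/mol and that of the bromo member by -3.3 kcal/mol; with its sign, the difference is -1.6 kcal/mol before and -1.7 kcal/mol after the change, 0.1 kcal/mol apart. In this class, where 406 pairs of 286 reactions are counted, a pair's difference changes by a median of 0.2 kcal/mol, against 3.5 kcal/mol for a reaction energy alone, both as sizes; in eight pairs out of ten the change is 0.3 kcal/mol or less; ranking is possible in electronic energy for 299 pairs: in the zero-point-corrected energy the ranking comes out the same in 292, opposite in none, too close to call in 7; this pair is one of the pairs counted for the class. For a pair of the class that was not counted, the difference in electronic energy serves as the estimate in the zero-point-corrected energy, to within 0.3 kcal/mol eight times out of ten; of the 299 ranked pairs the ranking survives in 292; for a single reaction energy the median shift is 3.5 kcal/mol: at least twice a difference's 0.2 kcal/mol; the 0.3 kcal/mol reflects how the differences scatter, not how accurate the harmonic treatment is. In this pair the difference changes by 0.1 kcal/mol, within the rule's 0.3 kcal/mol; the bromo member stays the lower member, in electronic energy and in the zero-point-corrected energy.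

How often such an estimate holds was counted on some computed cases of the class; for further cases it may hold less often.

B3LYP-D3(BJ)/def2-SVP puts the electronic reaction energies too low: on the same geometries ωB97M-V/def2-TZVP gives +14.4 kcal/mol for the difluoromethyl member and +13.0 kcal/mol for the bromo member.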